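Faced with `c1ccc([C:6]2=[CH:1][CH:4]=[CH:2]C2)cc1.N#C[C:7]#[C:8]C#N>>N#C[C:7]1=[C:8](C#N)[C@:6]2(c3ccccc3)C[C@H:2]1[CH:4]=[CH:1]2`, the forecaster thought of the two cyano groups on the triple bond, and it reasoned that they would pull the empty orbital of that alkyne down and make it an excellent acceptor.

As drawn, from left to right, this step is a Diels-Alder reaction with an alkyne as the dienophile.

Partner A is `[CH:4]1=[CH:2]C[C:6](c2ccccc2)=[CH:1]1`, which bears C1, C2, C4 and C6, and partner B is `N#C[C:7]#[C:8]C#N`, which bears C7 and C8. Read from the drawing, partner A is a five-membered ring with its double bonds at C1-C6 and C2-C4. A methylene carbon joins the two ends of that unit, C2 and C6, and the phenyl group is attached to C6. Partner B carries one cyano group on C7 and one on C8. Two bonds form, C2-C7 and C6-C8. In the product C4-C1 rises to a double bond, while C2-C4 and C1-C6 each drop to a single bond. C7-C8 is drawn there as a double bond that bears both cyano groups, and the methylene carbon now bridges C2 and C6 in a bicyclic frame.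

The forecaster pictured partner A as a locked diene with a high-lying filled orbital. It reasoned that the phenyl group on C6 would raise that orbital further. To the forecaster, the two partners would then be strongly matched, and it inferred a value for the barrier from that match. The forecaster argued that the two new bonds should differ in how far they had come at the saddle point. It thought the phenyl group on C6 could stabilise partial positive or radical character at that end. The electron density of the diene should gather at the unsubstituted end, C2. The forecaster concluded that C2-C7 would be the short bond of the pair and that C6-C8 would be the long one. The forecaster reasoned that a highly exothermic step should have a saddle point resembling the reactants, with the rings only slightly distorted. It expected an early transition state.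

For what follows, the level is ωB97M-V/def2-TZVP//B3LYP-D3(BJ)/def2-SVP in the gas phase, the energies are given in electronic energy and a barrier is counted from the separated molecules, unless something else is named. The frontier orbitals of the separate partners come next. For partner A the calculation places the HOMO of partner A at -5.5 eV at B3LYP-D3(BJ)/def2-SVP and the LUMO of partner A at -1.4 eV at B3LYP-D3(BJ)/def2-SVP. For partner B it has the HOMO of partner B at -9.1 eV at B3LYP-D3(BJ)/def2-SVP and the LUMO of partner B at -3.3 eV at B3LYP-D3(BJ)/def2-SVP. The gap from the HOMO of partner B to the LUMO of partner A at B3LYP-D3(BJ)/def2-SVP, 7.7 eV, is larger than the gap from the HOMO of partner A to the LUMO of partner B at B3LYP-D3(BJ)/def2-SVP, 2.2 eV.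

What does it cost each molecule to take up its geometry at the saddle point, and what is returned between them? The 13.1 kcal/mol of electronic energy to distort partner A, the 14.6 kcal/mol of electronic energy to distort partner B and the electronic interaction energy of -23.1 kcal/mol between them add up to the barrier of 4.6 kcal/mol in electronic energy above the separated molecules at B3LYP-D3(BJ)/def2-SVP in the gas phase.

The same stationary points can be priced with several methods. With the saddle point and the minima on both sides kept as optimised at B3LYP-D3(BJ)/def2-SVP, the barrier in electronic energy above the separated molecules in the gas phase comes to 4.6 kcal/mol at B3LYP-D3(BJ)/def2-SVP, 13.9 kcal/mol at B3LYP/6-31G(d), 3.7 kcal/mol at PBE0-D3(BJ)/def2-TZVP, 8.4 kcal/mol at ωB97X-D/def2-SVP and 9.1 kcal/mol at ωB97M-V/def2-TZVP. The blind forecast of 9.0 kcal/mol for the barrier in electronic energy above the separated molecules at ωB97M-V/def2-TZVP//B3LYP-D3(BJ)/def2-SVP in the gas phase came out 0.1 kcal/mol too low, which counts as a hit. Across the whole step the calculation gives a reaction energy of -42.6 kcal/mol in electronic energy between the separate, relaxed molecules of the two sides at ωB97M-V/def2-TZVP//B3LYP-D3(BJ)/def2-SVP in the gas phase.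

The saddle point itself has a single imaginary frequency of 385i cm-1. Its two forming bonds are the next question. For the bond to C7, the optimised structure has a C2-C7 distance of 2.06 Å at the transition state. The forecast of 2.15 Å for C2-C7 came out 0.09 Å too long, which counts as a hit. At the other end of the diene stands a C6-C8 distance of 2.53 Å. The forecast of 2.45 Å for C6-C8 came out 0.08 Å too short, which counts as a hit. The two bonds reach a C2-C7 distance of 1.54 Å at the product end of the path and a C6-C8 distance of 1.56 Å.

By bond order is meant the Wiberg bond order in the IAO basis, by charge the IAO charge, at B3LYP-D3(BJ)/def2-SVP. The forming bonds carry a bond order of 0.40 for C2-C7 at the transition state and a bond order of 0.19 for C6-C8. Within the ring of partner A the calculation finds a bond order of 1.42 for C4-C1, a bond order of 1.38 for C2-C4 and a bond order of 1.41 for C1-C6. On partner B stands a bond order of 2.14 for C7-C8. C2-C7 stands at 42% of its change in bond order, and C6-C8 stands at 20% of its change in bond order. On average the two forming bonds stand at 31% of their change in bond order. The saddle point has a synchronicity of 0.64 at the transition state. C2-C7 makes up 85% of the stretching of the two forming bonds in the imaginary mode, and C6-C8 makes up 15% of the stretching of the two forming bonds in the imaginary mode.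

What does the path do between its two ends? The path runs in one stage. Along the path C2-C7 changes before C6-C8. On the position of the saddle point along that path, the blind forecast that the transition state would be early holds: the transition state is early.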